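The molecule is an open chain: a methoxy group on a methylene carbon, which is joined to a stereogenic carbon that carries a free amino group and a methylated hydrazine nitrogen. In the labelled form the step is `C[O:3][CH2:1][C@H:6](N)[N:9](C)N>>C[O:3][C@H:6](N)[CH2:1][N:9](C)N`. The methoxy oxygen and the hydrazine nitrogen exchange their places on the two neighbouring carbons: C1-N9 and C6-O3 form, C1-O3 and C6-N9 break. The four reacting atoms make up a ring of four at the transition state.

In the order reactant end of the path, transition state, product end, the bonds that change have these Wiberg orders (IAO basis, at B3LYP-D3(BJ)/def2-SVP): C1-N9 0.01, 0.41, 1.01; C6-O3 0.03, 0.16, 0.91; C1-O3 0.98, 0.38, 0.03; C6-N9 0.96, 0.23, 0.03. C6 is the stereogenic carbon with the amino group, and both its changing bonds are single bonds in the drawing; in the calculation, at the transition state C6-N9, which breaks, has gone through 79% of its change in bond order, the most among the bonds that form or break, and C6-O3, which forms, through 15%, the least. Over the bonds that form or break (C1-N9, C6-O3, C1-O3 and C6-N9) the synchronicity at the transition state comes to 0.71; at 1 all of them would have gone through the same share of their change in bond order. C1 is the methylene carbon, bonded to the methoxy oxygen on the reactant side and to the hydrazine nitrogen on the product side. The transition state has a single imaginary frequency of 781i cm-1; of the stretching of the four forming and breaking bonds in that mode C1-O3 and C1-N9 make up the largest shares, 45% and 42%.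

Atom by atom, the IAO charge, at B3LYP-D3(BJ)/def2-SVP, in e at the reactant end of the path, the transition state, the product end: C1 -0.03, -0.06, -0.15; O3 -0.39, -0.57, -0.41; C6 0.09, 0.13, 0.17; N9 -0.18, -0.29, -0.15. O3 keeps its methyl group throughout, and N9 keeps its methyl group and its amino nitrogen; each of the two is drawn with one bond to the carbon pair on either side of the arrow. For these two migrating atoms, of the three places it is at the transition state that O3 is most negative: by 0.18 e against the reactant end of the path, by 0.16 e against the product end; of the three places it is at the transition state that N9 is most negative: by 0.11 e against the reactant end of the path, by 0.14 e against the product end. Added up over the changing bonds that end at one atom, the Wiberg orders at the reactant end of the path, at the transition state and at the product end come to: O3 (C6-O3 and C1-O3): 1.01, 0.54, 0.94, lowest at the transition state; N9 (C1-N9 and C6-N9): 0.97, 0.64, 1.04, lowest at the transition state. Of every 100 labelled atoms, in the steps computed for this set as this one was, that have two or more changing bonds and are more negative at the transition state than at either end of the path, the sum of these bonds' orders is lowest at the transition state, by 0.10 or more against both ends, in 95, neither lowest nor highest by that much in 5, and highest in 0; O3 is one of the 95 with the lowest sum at the transition state; N9 is one of the 95 with the lowest sum at the transition state. For the exchange of O3 and N9 across the bond between C1 and C6, the computed path has a barrier of 85.4 kcal/mol in electronic energy above the minimum at the reactant end of the path at ωB97M-V/def2-TZVP//B3LYP-D3(BJ)/def2-SVP in the gas phase.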